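In `COC(=O)[N-:1][N+:8](C)=[CH2:6]` the anionic nitrogen N1 bears a methyl carbamate carbonyl and is bonded to the cationic nitrogen N8, which carries a methyl group and a double bond to the unsubstituted methylene carbon C6. The three atoms N1, N8 and C6 form a chain with formal charges on two neighbours. In the alkyne `CO[C:3]#[C:5]C` the triple bond joins C3, which holds a methoxy group, to C5, which holds a methyl group. The product `COC(=O)[N:1]1[N:8](C)[CH2:6][C:5](C)=[C:3]1OC` is a five-membered ring made of two nitrogens and three carbons. Reading reactants against product, C6-C5 forms and N1-C3 forms, so the methylene end meets the methyl-bearing alkyne carbon and the carbamate nitrogen meets the methoxy-bearing one. C6-N8 drops to a single bond, and the triple bond of the alkyne is left as the ring's double bond, with methoxy and methyl groups still attached to its two carbons. The formal charges on N1 and N8 are gone in the product.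

The saddle point of this ring closure, the complex of the two molecules that precedes it and the ring that lies beyond it were optimised at B3LYP-D3(BJ)/def2-SVP in the gas phase; each further level is a single-point energy on those optimised structures. What remains open is a matter of numbers. How high is the barrier at the level of the geometries? What does the change to each of the two other levels do to it, and by how much? On conventions: energies are given in electronic energy at B3LYP-D3(BJ)/def2-SVP in the gas phase, unless something else is named, and a barrier is counted from the complex of the two partners.

The shifts are taken in turn, starting from the level of the optimisation. Set against B3LYP-D3(BJ)/def2-SVP, M06-2X/def2-TZVP//B3LYP-D3(BJ)/def2-SVP raises the barrier, counted from the complex of the two partners, by 4.3 kcal/mol, both in electronic energy in the gas phase. For the remaining level, set against B3LYP-D3(BJ)/def2-SVP, ωB97X-D/def2-TZVP//B3LYP-D3(BJ)/def2-SVP raises the barrier, counted from the complex of the two partners, by 4.2 kcal/mol, both in electronic energy in the gas phase.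

The barriers themselves come next, in the same order of levels: with the saddle point and the minima on both sides kept as optimised at B3LYP-D3(BJ)/def2-SVP, the barrier in electronic energy above the complex of the two partners in the gas phase comes to 11.7 kcal/mol at B3LYP-D3(BJ)/def2-SVP, 16.0 kcal/mol at M06-2X/def2-TZVP and 15.8 kcal/mol at ωB97X-D/def2-TZVP.

The energy balance of the ring closure is a separate question, asked between the two minima that the path connects. How does the ring stand against the complex? The optimisation level yields a reaction energy in electronic energy between the minima at the two ends of the path at B3LYP-D3(BJ)/def2-SVP in the gas phase that comes to -58.1 kcal/mol. The single points on the same minima return a reaction energy in electronic energy between the minima at the two ends of the path at M06-2X/def2-TZVP//B3LYP-D3(BJ)/def2-SVP in the gas phase that comes to -55.8 kcal/mol. The third value is a reaction energy in electronic energy between the minima at the two ends of the path at ωB97X-D/def2-TZVP//B3LYP-D3(BJ)/def2-SVP in the gas phase that comes to -59.4 kcal/mol.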